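Let us take this case the way a forecaster took it, with nothing but the drawn structures to go on. The forecaster pictured a single cyclic event on seeing them. It reasoned that a carbon would attack a carbon while a hydrogen crossed over to nitrogen, all inside one ring.

Before we follow that thought, you need the names. In the pieces of this story partner A is `C=[C:4]=[CH:9][CH3:1]`, which bears C1, C4, H1 and C9, and partner B is `[NH:7]=[C:2]=O`, which bears C2 and N7. The whole change is `O=[C:2]=[NH:7].C=[C:4]=[CH:9][CH3:1]>>C=[C:4]([C:2](=O)[NH2:7])[CH:9]=[CH2:1]`. What can you read off the drawing yourself? C2-C4 forms, N7-H1 forms, and C1-H1 breaks. C4-C9 drops to a single bond, and C9-C1 rises to a double bond. C2-N7 drops to a single bond. Count the reacting atoms round: C2, C4, C9, C1, H1 and N7 make a ring of six. The product `C=CC(=C)C(N)=O` holds an amide group on a chain with two carbon-carbon double bonds.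

Now the forecaster's reasoning toward a barrier. The forecaster thought that the carbon C2 would take an attack readily, since its oxygen neighbour should polarize it. The forecaster argued that attack at the middle carbon of the other molecule should cost that molecule few of its bonds. It reasoned that the ring would still have to be organized and a bond from carbon to hydrogen would still have to give way. The forecaster held that nothing in the structures would ease this cost, so it expected a climb of the ordinary thermal kind for a ring-shaped step.

What did it expect of the hydrogen? The forecaster pictured H1 about midway between C1 and N7, and it expected H1 to lie a shade closer to the nitrogen. The forecaster reasoned that the new bond from nitrogen to hydrogen should be a strong one. From these lengths the forecaster concluded that the transition state would be central.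

So much for the view from the structures. Where does the saddle point of the calculation put the atoms? It shows 1.96 Å for C2-C4 and 1.52 Å for N7-H1 and 1.24 Å for C1-H1 at the transition state. For scale, the path begins with a C1-H1 distance of 1.10 Å at the reactant end of the path. At its other end stand an N7-H1 distance of 1.01 Å at the product end of the path and a C2-C4 distance of 1.52 Å.

How far have the bonds themselves changed? You need a convention here: the bond orders are of Wiberg's kind, in the IAO basis and the charges are IAO charges, at B3LYP-D3(BJ)/def2-SVP. The calculation gives a C2-C4 bond order of 0.45 at the transition state, an N7-H1 bond order of 0.28 and a C1-H1 bond order of 0.59. Seen as a whole, on average the three forming and breaking bonds stand at 38% of their change in bond order. As for the course of events, along the path the bonds change in one stage.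

Now the energies, and again a convention comes before the number: energies are given in electronic energy at ωB97M-V/def2-TZVP//B3LYP-D3(BJ)/def2-SVP in the gas phase, unless something else is named, and a barrier is counted from the separated molecules. How high is the climb? According to the calculation, the same saddle point gives a barrier in electronic energy above the separated molecules in the gas phase of 32.7 kcal/mol at B3LYP-D3(BJ)/def2-SVP, 41.2 kcal/mol at M06-2X/def2-TZVP and 41.1 kcal/mol at ωB97M-V/def2-TZVP. What does it cost to bend each molecule into shape? The calculation finds that the electronic distortion energy of partner A at B3LYP-D3(BJ)/def2-SVP in the gas phase, 31.1 kcal/mol, and that of partner B, 31.1 kcal/mol, are about the same. Against this cost it sets an electronic interaction energy of -29.4 kcal/mol between the two distorted partners at the transition state at B3LYP-D3(BJ)/def2-SVP in the gas phase.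

You now have what you need to go through the guesses one by one. On the height of the climb, the blind forecast of 30.0 kcal/mol for the barrier in electronic energy above the separated molecules at ωB97M-V/def2-TZVP//B3LYP-D3(BJ)/def2-SVP in the gas phase came out 11.1 kcal/mol too low. On the bond being made to nitrogen, the blind forecast of 1.30 Å for N7-H1 at the transition state came out 0.22 Å too short. On the bond that carbon gives up, the forecast of 1.38 Å for C1-H1 came out 0.14 Å too long, which counts as a hit. On the look of the saddle point, the blind forecast that the transition state would be central does not hold: the transition state is early.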